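`C[C:1](=[O:7])[O:4][C:9]1([CH3:2])CCCC1`

The bonds to deal with: H2-O7 has to be made, and H2-C2 and C9-O4 have to be broken. The step as drawn is `C[C:1](=[O:7])[O:4][C:9]1([CH3:2])CCCC1>>C[C:1]([OH:7])=[O:4].C1CC[C:9](=[CH2:2])C1`. The step drawn here, read from left to right, is an ester pyrolysis (syn elimination of an acid from a carboxylic or carbonic ester).

On the left, C9 is a carbon of a five-membered ring, and it carries both the methyl carbon C2 and the ester oxygen O4. O4 is joined to C1, the carbonyl carbon of the ester group, and O7 is the carbonyl oxygen on C1. H2 is one of the hydrogens on C2. On the right stand the acid `C[C:1](=[O:4])[OH:7]` and the ring with its methylene end, `[CH2:2]=[C:9]1CCCC1`. So H2 has to move across from C2 to O7. C2-C9 rises to a double bond, O4-C1 rises to a double bond, and C1-O7 drops to a single bond. In the transition state the reacting atoms form a ring of six atoms: C1, O4, C9, C2, H2 and O7.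

A chemist planning this step wants to know how high the climb is, where the top lies and which bonds move with which. For the energies that come, barriers are counted from the minimum at the reactant end of the path; unless something else is named they are given in electronic energy, in the gas phase, at B3LYP-D3(BJ)/def2-SVP. For the bonds, by bond order is meant the Wiberg bond order in the IAO basis.

The bonds to watch along the path are H2-O7, H2-C2 and C9-O4. At 4% of the stretch of the path in which the bonds change the electronic energy at B3LYP-D3(BJ)/def2-SVP in the gas phase is 17.7 kcal/mol above the minimum at the reactant end of the path, with H2-O7 at 1.92 Å (bond order 0.03), H2-C2 at 1.09 Å (0.91), C9-O4 at 1.63 Å (0.78).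

How high is the top of the climb? The calculation gives a barrier in electronic energy above the minimum at the reactant end of the path at B3LYP-D3(BJ)/def2-SVP in the gas phase that comes to 40.1 kcal/mol. Set beside it stands a barrier in electronic energy above the minimum at the reactant end of the path at ωB97M-V/def2-TZVP//B3LYP-D3(BJ)/def2-SVP in the gas phase that comes to 44.9 kcal/mol.

Where on the way does the transition state lie? The transition state lies at 68% of the stretch of the path in which the bonds change. Judged by how far the bond changes have come at the transition state, 51% on average (under 40% early, over 60% late), the transition state is central; the per cent of the stretch says where it lies on the way, which is another measure. The path runs in one stage.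

Do H2-C2 and H2-O7 change together? Along the path H2-C2 and H2-O7 change together. And how do they stand against C9-O4 at the transition state? At the transition state, H2-O7 is less advanced than C9-O4, and at the transition state, H2-C2 is less advanced than C9-O4. At what point does each of the three reach half of its change? C9-O4 reaches half of its change at 53% of the stretch of the path in which the bonds change, H2-O7 reaches half of its change at 72% of that stretch, and H2-C2 reaches half of its change at 71% of that stretch.

Further along the path, the atoms to look at are H2, C2 and O7, and also O4 and C9. At 76% of the stretch of the path in which the bonds change the electronic energy at B3LYP-D3(BJ)/def2-SVP in the gas phase is 37.3 kcal/mol above the minimum at the reactant end of the path, with H2-O7 at 1.22 Å (bond order 0.48), H2-C2 at 1.42 Å (0.35), C9-O4 at 2.25 Å (0.12). At 76% of that stretch the path is not yet at its end: the energy there lies 26.3 kcal/mol above the minimum at the product end of the path. The whole step carries a reaction energy of 11.0 kcal/mol in electronic energy between the minima at the two ends of the path at B3LYP-D3(BJ)/def2-SVP in the gas phase.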